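Bonds at stake in `CC(C)C[c:8]1[n:2][s:4][c:3](=O)[o:7]1>>CC(C)C[C:8]#[N+:2][S-:4].O=[C:3]=[O:7]`: C8-O7 and S4-C3 break, and no new pair of atoms gets joined. The reactant is a neutral five-membered ring made of two carbons, one nitrogen, one sulfur and one oxygen. Going round it, C8 is joined to N2, N2 to S4, S4 to C3, C3 to O7, and O7 back to C8. C3 is a carbonyl carbon: it bears an exocyclic oxygen, drawn double, and sits between S4 and O7. C8 bears an isobutyl group, attached through its methylene carbon. N2 and S4 carry no substituent. Losing the two ring bonds opens the ring and splits the molecule into two fragments. One is carbon dioxide, made of C3, O7 and the old carbonyl oxygen, with C3-O7 now drawn as a double bond. The other is an open chain with the isobutyl group at one end and S4 at the other. In this chain, C8-N2 is drawn as a triple bond, N2 bears a formal positive charge, and S4 bears a formal negative charge.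

For this reaction's class there is a card (a summary in numbers, counted over reactions of one class), made from 30 reactions that we computed ourselves; as drawn, each is a loss of carbon dioxide from a 1,3,4-oxathiazol-2-one to a nitrile sulfide; all of them start from a 1,3,4-oxathiazol-2-one with an aryl, hetaryl, alkyl or substituted alkyl group at position 5. At ωB97M-V/def2-TZVP//B3LYP-D3(BJ)/def2-SVP in the gas phase, all energies are electronic; a barrier counts from the minimum at the reactant end of the path. 42.1 kcal/mol is the card's median barrier, and 38.6 kcal/mol to 43.3 kcal/mol holds eight of ten of its barriers. For a member left out, the estimate by the others' median lies 1.7 kcal/mol from its calculated barrier on the mean; it comes within two kcal/mol for 70% of the members. Left out in its turn, this reaction is given 42.1 kcal/mol. Computed, this reaction's barrier comes to 38.6 kcal/mol. This reaction's barrier falls at the lower edge of the span of eight of ten of the card's barriers, within 0.1 kcal/mol of that end. The estimate missed by 3.5 kcal/mol, too high; that is larger than the card's mean error of 1.7 kcal/mol. At the saddle point, the card has C8-O7 between 2.01 Å and 2.05 Å in eight of ten reactions and estimates 2.04 Å; calculated: 2.05 Å; the card has S4-C3 between 2.18 Å and 2.25 Å in eight of ten reactions and estimates 2.21 Å; calculated: 2.19 Å.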